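In `COc1ccc([C:5]2=[CH:2][C@H:1](C)[C:6](=[O:3])[CH2:9]2)cc1>>COc1ccc([C:5](/[CH:2]=[CH:1]/C)=[CH2:9])cc1.[C-:6]#[O+:3]`, two bonds have to break, C1-C6 and C9-C6, and none is drawn as forming. Both of them end at C6, the carbonyl carbon, and C6 leaves with O3. The ketone is a five-membered ring, and the product keeps its carbons as an open chain. A sceptic then checks what else the drawing demands. C2-C5 drops to a single bond. C1-C2 rises to a double bond, and C5-C9 rises to a double bond. C6-O3 is a double bond in the ketone and is drawn as a triple bond in the carbon monoxide. The methyl group stays on C1, and the methoxyphenyl ring stays on C5.

As drawn, from left to right, this step is a cheletropic loss of carbon monoxide from a cyclic ketone to a diene.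

What has to be known now? How high is the saddle point on the way from ring to chain? From which starting point is that height counted? And what becomes of the number when the level of theory changes on the same structures?

Height is a difference of energies, and a difference needs its terms agreed in advance: what follows is electronic energy at ωB97M-V/def2-TZVP on geometries from B3LYP-D3(BJ)/def2-SVP in the gas phase wherever nothing else is named, with each barrier counted from the reactant at its lowest located minimum. The climb to the saddle point comes out as a 55.2 kcal/mol barrier in electronic energy above the reactant at its lowest located minimum at ωB97M-V/def2-TZVP//B3LYP-D3(BJ)/def2-SVP in the gas phase.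

Is that zero the only candidate? One molecule reacts here, so no pair of partners and no complex enters the count. The path itself still has an end of its own to start from. That second starting point yields a 55.0 kcal/mol barrier in electronic energy above the minimum at the reactant end of the path at ωB97M-V/def2-TZVP//B3LYP-D3(BJ)/def2-SVP in the gas phase.

The next thing to test is the level. Does the height move when the method changes and the structures stay put? Keeping the structures of the saddle point and of the minima on both sides as B3LYP-D3(BJ)/def2-SVP gave them, the barrier in electronic energy above the reactant at its lowest located minimum in the gas phase is 53.0 kcal/mol at B3LYP-D3(BJ)/def2-SVP, 53.0 kcal/mol at M06-2X/6-311+G(d,p), 59.7 kcal/mol at PBE0-D3(BJ)/def2-SVP, 57.5 kcal/mol at ωB97X-D/6-311+G(d,p) and 55.2 kcal/mol at ωB97M-V/def2-TZVP.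

Three shifts remain to be read, each against the level that made the geometries. For the first, going from B3LYP-D3(BJ)/def2-SVP to M06-2X/6-311+G(d,p)//B3LYP-D3(BJ)/def2-SVP, in electronic energy in the gas phase, moves the barrier, counted from the reactant at its lowest located minimum, by 0.0 kcal/mol, which counts as about the same. Next, going from B3LYP-D3(BJ)/def2-SVP to PBE0-D3(BJ)/def2-SVP//B3LYP-D3(BJ)/def2-SVP, in electronic energy in the gas phase, raises the barrier, counted from the reactant at its lowest located minimum, by 6.7 kcal/mol. Then, going from B3LYP-D3(BJ)/def2-SVP to ωB97X-D/6-311+G(d,p)//B3LYP-D3(BJ)/def2-SVP, in electronic energy in the gas phase, raises the barrier, counted from the reactant at its lowest located minimum, by 4.5 kcal/mol.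

One question is left: where does the step lead, in energy, once the diene and the carbon monoxide stand at the far end?

The step carries a reaction energy of 24.0 kcal/mol in electronic energy between the minima at the two ends of the path at ωB97M-V/def2-TZVP//B3LYP-D3(BJ)/def2-SVP in the gas phase. The calculation finds a reaction energy of 28.5 kcal/mol in electronic energy between the minima at the two ends of the path at B3LYP-D3(BJ)/def2-SVP in the gas phase.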